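What does this step join, and what does each reacting atom carry?

Start with the groups on the reacting atoms in `C[CH:2]=[N+:6]=[N-:8].C/[CH:3]=[CH:5]\C=O>>C[C@H:2]1[N:6]=[N:8][C@@H:5](C=O)[C@H:3]1C`: C2 carries a methyl group and a hydrogen, while C3 carries a methyl group and C5 an aldehyde group, these two cis across the double bond between them.

As drawn, from left to right, this step is a 1,3-dipolar cycloaddition of a diazo compound to an alkene.

On the left stand two molecules. One is diazoethane, with C2 doubly bonded to N6 and N6 doubly bonded to N8, a positive formal charge on N6 and a negative one on N8. The other is the alkene, with its double bond C3-C5. On the right stands one molecule, a ring of five atoms running C2, N6, N8, C5, C3, with no formal charges. Two bonds are new: C2-C3 and N8-C5. C2-N6 drops to a single bond, and C3-C5 drops to a single bond. C2, C3 and C5 are stereocentres in the ring.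

One set of geometries, optimised at B3LYP-D3(BJ)/def2-SVP, serves both levels; a reaction energy is the difference between the separate, relaxed molecules of the two sides; electronic energies in the gas phase are used throughout.

From B3LYP-D3(BJ)/def2-SVP to B3LYP-D3(BJ)/def2-TZVP this step's reaction energy goes from -29.2 kcal/mol to -25.9 kcal/mol, a shift of +3.3 kcal/mol.

Within the class, over 719 counted steps, the same change of level shifts the reaction energy by +4.7 kcal/mol in the median, by +3.8 kcal/mol to +6.3 kcal/mol in eight of ten; among those counted, this step lies under that span.

Given a further step of the class, the estimate of the reaction energy at B3LYP-D3(BJ)/def2-TZVP is the value at B3LYP-D3(BJ)/def2-SVP plus 4.7 kcal/mol, give or take 1.6 kcal/mol (how far that span reaches from its median); it is the shift's spread that the margin measures: how near either level comes to the true value is another matter.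

This step by the rule: -29.2 kcal/mol plus 4.7 kcal/mol comes to -24.5 kcal/mol; at B3LYP-D3(BJ)/def2-TZVP the calculation gives -25.9 kcal/mol, 1.4 kcal/mol away, inside the margin; since the margin is the span's longer side, a step beyond the end nearer the median can still lie inside it. B3LYP-D3(BJ)/def2-TZVP puts this step's reaction energy too high: on the same geometries ωB97M-V/def2-TZVP gives -37.6 kcal/mol.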